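Take `c1ccc([CH:5]=[N+:4]=[N-:2])cc1.C/[CH:8]=[CH:9]/C=O>>C[C@@H:8]1[N:2]=[N:4][C@@H:5](c2ccccc2)[C@H:9]1C=O` and start with the bonds that have to be made: C5-C9 and N2-C8. The step drawn here, read from left to right, is a 1,3-dipolar cycloaddition of a diazo compound to an alkene. What happens to the bonds already there? C5-N4 drops to a single bond, and C9-C8 drops to a single bond. Does anything break outright? Compare the two sides and you find every bond of the reactants still present in the product. N2-N4 is drawn as a double bond on both sides of the arrow, so the drawing alone gives you no change to report there.

Now, what are you looking at on the left? The first molecule, `[N-:2]=[N+:4]=[CH:5]c1ccccc1`, is phenyldiazomethane. Its reacting part is a chain of three atoms, C5, N4 and N2, with a formal plus charge on N4 and a formal minus charge on N2. C5 carries one hydrogen and a phenyl group. The second molecule, `C/[CH:8]=[CH:9]/C=O`, is crotonaldehyde, drawn as the trans alkene. C8 carries one hydrogen and a methyl group, and C9 carries one hydrogen and a formyl group.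

Which end goes to which? C5, the carbon with the phenyl group, joins C9, the alkene carbon with the formyl group. N2, the terminal nitrogen, joins C8, the alkene carbon with the methyl group.

And what comes out? The product, `C[C@@H:8]1[N:2]=[N:4][C@@H:5](c2ccccc2)[C@H:9]1C=O`, is a ring of five atoms as drawn, running from C5 through N4, N2, C8 and C9 and back to C5. It has no formal charges. You can walk round the ring and find each group again: the phenyl group on C5, the methyl group on C8 and the formyl group on C9. Each of these three carbons is drawn as a stereocentre, and each keeps one hydrogen.

What lies between the two ends? C5-C9 and N2-C8 form in the same step. At the saddle point the reacting atoms form a ring of five atoms, and the C=O of the formyl group there is s-trans to the reacting C9-C8 double bond.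

A bond's progress is the share made of its change in Wiberg bond order from end to end of the path; the energies, electronic, in the gas phase, at B3LYP-D3(BJ)/def2-SVP, count from the complex of the two partners. 18.5 kcal/mol is the barrier, -16.1 kcal/mol the reaction energy. The saddle point in numbers: C5-C9 2.30 Å (bond order 0.31) and N2-C8 2.07 Å (bond order 0.40). The 657 steps of its class, computed alike, have a median of 34% for how far the two forming bonds have come at the saddle point, and eight of ten lie between 27% and 39%; here it is 37% on the mean: this step lies inside that span. Halved at the median of their reaction energies, -23.3 kcal/mol, these steps show a median of 32% at the saddle points of the more downhill half and of 37% in the other half: in this class the bonds have come less far at the saddle points of the more downhill steps; this step is of the less downhill half. Its class beside two others computed alike, in the order of their median reaction energies; each gives that median and the median of how far the bonds have come at the saddle points: 166 steps of the kind a 1,3-dipolar cycloaddition of a nitrile ylide to an alkene: -61.9 kcal/mol, 23%; this step's own class, 657 steps: -23.3 kcal/mol, 34%; 34 steps of the kind a Nazarov cyclisation: -2.8 kcal/mol, 45%. Eight of ten or more of the steps of this step's class keep within 7 points of its median; allow for as much on a next step of the class; less far the more downhill that next step is. For steps of this kind the more reliable ωB97M-V/def2-TZVP puts the reaction energy about 8 kcal/mol lower than B3LYP-D3(BJ)/def2-SVP does, which would make it about -24 kcal/mol for this step. At ωB97M-V/def2-TZVP the median reaction energy for this step's class would be about -31 kcal/mol in place of -23.3 kcal/mol. At ωB97M-V/def2-TZVP the median reaction energy for the 1,3-dipolar cycloaddition of a nitrile ylide to an alkene would be about -70 kcal/mol in place of -61.9 kcal/mol.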